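Question: for the reaction `C[N-:3][O:4][N:9]=[NH2+].C=[CH2:2]>>C=[CH:2][N:9](N)[O:4][NH:3]C`, follow the bonds that change along the computed path and state where the transition state lies and how high the barrier is.

Answer. Two bonds have to be made, N3-H2 and N9-C2. The bond to be given up is C2-H2. The structures show where these atoms sit. In `C[N-:3][O:4][N:9]=[NH2+]` the atom N3 carries a methyl group and a formal negative charge, and it is bonded to O4. O4 is bonded in turn to N9, which is drawn with a double bond to a terminal nitrogen that holds the formal positive charge. The other partner, `C=[CH2:2]`, offers the carbon C2 and the hydrogen H2 attached to it. In the product `C=[CH:2][N:9](N)[O:4][NH:3]C` the vinyl group stands on N9, the terminal nitrogen has become an amino group on N9, and the former H2 sits on N3. The chain N3, O4, N9 is kept as drawn, so the hydrogen and the carbon it leaves are taken up at the two ends of a three-atom chain.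

Three things are open. Does the exchange pass through an intermediate, or does it go in a single sweep? Where on the path does the transition state lie? How far has each of the three bonds come at that place?

Two conventions are needed for what comes next. For the energies, unless something else is named, an energy here is an electronic energy at B3LYP-D3(BJ)/def2-SVP in the gas phase, and a barrier is counted from the complex of the two partners. For the bonds, the bond orders are of Wiberg's kind, in the IAO basis.

On the shape of the profile, the calculation finds that the path runs in one stage. This leaves the positions of H2 and C2 along the way as the thing to look at. Take a point on the reactant side of the summit and look at the distance from H2 to its old carbon and to its new nitrogen, and at the gap from N9 to C2: 25% into the stretch of the path in which the bonds change, the electronic energy at B3LYP-D3(BJ)/def2-SVP in the gas phase stands at 14.7 kcal/mol above the complex of the two partners; N3-H2 is 1.70 Å long (bond order 0.14), N9-C2 is 2.22 Å long (0.18), C2-H2 is 1.12 Å long (0.81).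

Next comes the summit itself. As for its place, the transition state comes at 47% of the stretch of the path in which the bonds change. On the progress of the bonds there, at the transition state, N3-H2, N9-C2 and C2-H2 are about equally far along.

What does the molecule look like just beyond the summit, where H2 stands between C2 and N3? 51% into the stretch of the path in which the bonds change, the electronic energy at B3LYP-D3(BJ)/def2-SVP in the gas phase stands at 20.0 kcal/mol above the complex of the two partners; N3-H2 is 1.27 Å long (bond order 0.53), N9-C2 is 1.96 Å long (0.55), C2-H2 is 1.38 Å long (0.40).

How high is the summit? The path's own top corresponds to a barrier of 21.4 kcal/mol in electronic energy above the complex of the two partners at B3LYP-D3(BJ)/def2-SVP in the gas phase. A single-point energy on the same geometries yields a barrier of 23.5 kcal/mol in electronic energy above the complex of the two partners at ωB97M-V/def2-TZVP//B3LYP-D3(BJ)/def2-SVP in the gas phase.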